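Two bonds have to break in `N#CC[C:8]1=[C:3](Cl)[CH2:5][N:2]=[N:1][CH2:9]1>>N#CC[C:8]([C:3](Cl)=[CH2:5])=[CH2:9].[N:2]#[N:1]`: C5-N2 and C9-N1. No bond forms between atoms that stand apart in the ring, so everything else is a change of bond order among atoms already joined.

What does the starting structure look like? The reactant `N#CC[C:8]1=[C:3](Cl)[CH2:5][N:2]=[N:1][CH2:9]1` is a six-membered ring of four carbons and two nitrogens. Going round it, C8 carries a cyanomethyl side chain and is double-bonded to C3. C3 carries the chlorine and is joined to the methylene carbon C5. C5 is joined to N2, N2 is double-bonded to N1, and N1 is joined to the other methylene carbon, C9, which leads back to C8.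

What leaves the ring? With C5-N2 and C9-N1 broken, N1 and N2 are bonded to each other alone. In the same step N1-N2 rises to a triple bond, and the pair departs as molecular nitrogen, `N#N`.

What remains of the ring? The four carbons stay linked as an open chain, running C5, C3, C8, C9. C5-C3 rises to a double bond, C8-C9 rises to a double bond, and C3-C8 drops to a single bond. The drawn double bond of the ring has given way to the two double bonds of the diene `C=C(Cl)C(=C)CC#N`, with the two methylene carbons at its ends.

Which parts stay untouched? C3 keeps its chlorine and C8 keeps its cyanomethyl side chain, and the cyano group holds no bond that changes. One molecule goes in and two come out.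

How high is the barrier of this step?

No structure was relaxed in a solvent: each number there rests on single points at the gas-phase geometries and is set against the gas phase; energies are electronic, at B3LYP-D3(BJ)/def2-SVP, the barrier counted from the minimum at the reactant end of the path; 0.5 kcal/mol or less counts as about the same. The calculation gives this loss of nitrogen a barrier of 10.8 kcal/mol in the gas phase.

With the conductor-like model, acetonitrile raises the barrier by 1.2 kcal/mol; toluene raises it by 0.7 kcal/mol. With SMD, acetonitrile raises the barrier by 2.1 kcal/mol; toluene raises it by 1.4 kcal/mol. For acetonitrile SMD leaves the barrier 0.9 kcal/mol above the conductor-like model's, the larger of the two gaps between the models.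

Charges are IAO charges. The labelled atoms are the ring atoms of `N#CC[C:8]1=[C:3](Cl)[CH2:5][N:2]=[N:1][CH2:9]1` as drawn, C3, C5, C8, C9, N1 and N2: C5-N2 and C9-N1 break, C5-C3 and C8-C9 rise to double bonds, N1-N2 rises to a triple bond, and C3-C8 drops to a single bond. Signs aside, the labelled atoms bear about as much charge at the transition state as at the reactant end of the path. Of every 100 steps computed alike whose labelled atoms bear about as much charge, signs aside, at the transition state, acetonitrile in the conductor-like model lowers the barrier in 51, leaves it about the same in 33 and raises it in 16: this step is one of the 16 with the higher barrier; in SMD acetonitrile raises this step's barrier.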